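In `C[C:3](=[CH2:7])[CH-:9][N+:6]#[C:2]c1ccccc1F>>C[C:3]1=[CH:9][N:6]=[C:2](c2ccccc2F)[CH2:7]1`, the one bond that has to be made joins C2 to C7, and no pair of atoms bonded on the left stands apart on the right. As drawn, from left to right, this step is a 1,5-electrocyclisation of a C-vinyl nitrile ylide. On the left stands an open-chain molecule with two formal charges: the minus charge is on C9, which bears one hydrogen, and the plus charge is on N6. The five atoms C2, N6, C9, C3 and C7 make up a chain whose two ends are C2 and C7. C2 carries a fluorophenyl group with its fluorine ortho to the point of attachment, C3 carries a methyl group, and C7 is a methylene end. On the right stands an isomer with no formal charges, a five-membered ring holding one nitrogen. C2-C7 is the new bond, and it closes that ring. As drawn, C2 has two bonded neighbours on the left and three on the right, the third being C7; C7 has three on the left and four on the right, the fourth being C2. C3-C7 drops to a single bond, and C9-C3 rises to a double bond. C2-N6 is triple on the left and double on the right. Each reaction energy is the difference between the reactant and the product, each at its lowest located minimum: what the product side has, less what the reactant side has; a single level serves throughout, B3LYP-D3(BJ)/def2-SVP in the gas phase, for geometries and harmonic frequencies too; in this class one molecule becomes another; each species counts as an ideal gas at 1 atm, 298.15 K. This step's reaction energy: -43.0 kcal/mol in electronic energy, -40.0 kcal/mol in free energy; the correction is +3.0 kcal/mol. +2.0 kcal/mol is the entropy term by itself: with the count of molecules unchanged, translation carries over and rotation nearly so; the rest of the correction, +1.0 kcal/mol, is zero-point energy and thermal enthalpy. Across all classes, over 14,077 computed steps in which one molecule becomes another (none larger than 26 non-hydrogen atoms), the corrections centre on a median of 0.0 kcal/mol, with four in five between -1.7 kcal/mol and +2.8 kcal/mol; without a class to go by, the estimate is the electronic reaction energy itself, give or take 2.8 kcal/mol. The 99 steps counted for this class have their median correction at +3.4 kcal/mol, and four in five of the corrections lie between +2.6 kcal/mol and +4.0 kcal/mol; this step's own correction lies inside that range. For a further step of the class: add 3.4 kcal/mol to its electronic reaction energy to obtain the one in free energy; margin 0.8 kcal/mol, that range's farthest reach from its median; it is the correction's spread that the margin measures: how accurate the reaction energy is at this level is another matter. On this step the coarser rule adds nothing: -43.0 kcal/mol against -40.0 kcal/mol computed, 3.0 kcal/mol apart, outside the coarser rule's margin of 2.8 kcal/mol. The class's rule, worked likewise: -43.0 kcal/mol plus 3.4 kcal/mol gives -39.6 kcal/mol, 0.4 kcal/mol from the computed -40.0 kcal/mol, inside the class's margin of 0.8 kcal/mol; on this step the class's rule is the closer of the two. On the same geometries the more reliable ωB97M-V/def2-TZVP gives this step an electronic reaction energy of -50.7 kcal/mol.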